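This case pairs two small molecules, and the drawings already carry a good deal of it. The diazo ester `COC(=O)[C:8](C)=[N+:2]=[N-:6]` ends on one side in C8, which bears a methyl group and the ester group, and its chain runs through the central nitrogen N2 to the terminal nitrogen N6. The alkyne `c1cncc(C[C:1]#[CH:9])c1` has two unlike ends: its inner carbon C1 bears a methylene arm leading to the pyridine ring, while its outer carbon C9 bears hydrogen alone.

Joining the two ends of the diazo chain to the two ends of the triple bond closes a ring of five atoms, made up of C8, N2, N6 and both alkyne carbons. This can be done in two ways. One is drawn as `COC(=O)[C:8](C)=[N+:2]=[N-:6].c1cncc(C[C:1]#[CH:9])c1>>COC(=O)[C@@:8]1(C)[N:2]=[N:6][CH:9]=[C:1]1Cc1cccnc1`: C8-C1 and N6-C9 form, and the product is `COC(=O)[C@@:8]1(C)[N:2]=[N:6][CH:9]=[C:1]1Cc1cccnc1`. It goes by the name substituted carbon at carbon: the alkyne carbon C1, which bears the arm, meets the carbon end C8. The rival, substituted carbon at nitrogen, is drawn as `COC(=O)[C:8](C)=[N+:2]=[N-:6].c1cncc(C[C:1]#[CH:9])c1>>COC(=O)[C@@:8]1(C)[N:2]=[N:6][C:1](Cc2cccnc2)=[CH:9]1`: C8-C9 and N6-C1 form, and the product is `COC(=O)[C@:8]1(C)[CH:9]=[C:1](Cc2cccnc2)[N:6]=[N:2]1`. In both products C8-N2 drops to a single bond, and the triple bond C1-C9 stands as a double bond. The methyl group and the ester group stay on C8 in each case. The products differ in the place of the arm, which stands next to C8 in one ring and next to N6 in the other.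

The forecaster reasoned that C8 would be the most nucleophilic site of the diazo chain and that it would seek C9 as the more accessible and more electrophilic alkyne end. The forecaster argued that setting C8 against C1 would stack two substituted centres in one forming bond and that this would cost energy at the transition state. The forecaster judged that the slender terminal nitrogen N6 would suit the substituted C1. The forecaster expected that the substituted carbon at nitrogen path would have the lower barrier.

Here the level is ωB97M-V/def2-TZVP//B3LYP-D3(BJ)/def2-SVP in the gas phase, energies are told in electronic energy and a barrier is measured from the separated molecules, save where something else is named. The blind forecast that the substituted carbon at nitrogen path would have the lower barrier does not hold: the barrier in electronic energy above the separated molecules at ωB97M-V/def2-TZVP//B3LYP-D3(BJ)/def2-SVP in the gas phase on the substituted carbon at carbon path, 16.4 kcal/mol, and that on the substituted carbon at nitrogen path, 15.8 kcal/mol, are about the same.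

The next question is what the two saddle points look like. On both paths the reacting atoms form a ring of five atoms, and the arrangement is s-trans: the non-reacting carbonyl group on C8 has its oxygen on the side of its bond to C8 away from the double bond C8-N2. Bond orders are Wiberg bond orders in the IAO basis, at B3LYP-D3(BJ)/def2-SVP.

Take the path that joins C8 to C1. Its optimised geometry has C8-C1 at 2.30 Å and N6-C9 at 2.17 Å at the transition state of the substituted carbon at carbon path. At the transition state of the substituted carbon at carbon path, C8-C1 and N6-C9 are about equally far along. The rival path joins C8 to C9, and there the optimised geometry has C8-C9 at 2.20 Å and N6-C1 at 2.25 Å at the transition state of the substituted carbon at nitrogen path.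

With both geometries in view, the energies return. In the calculation, the barrier in electronic energy above the separated molecules at ωB97M-V/def2-TZVP//B3LYP-D3(BJ)/def2-SVP in the gas phase of the substituted carbon at nitrogen path and that of the substituted carbon at carbon path lie 0.6 kcal/mol apart, which counts as about the same. The substituted carbon at nitrogen path and the substituted carbon at carbon path lie too close to name a winner.

How far has each transition state come on the way from the separated molecules to the ring? The transition state is early in both paths. On the progress of the new bonds, the mean share of their change in bond order that the two forming bonds have made at the transition state of the substituted carbon at carbon path, 29%, and that at the transition state of the substituted carbon at nitrogen path, 29%, are about the same. How evenly do the two new bonds grow on each path? The synchronicity at the transition state of the substituted carbon at nitrogen path, 0.91, is smaller than that at the transition state of the substituted carbon at carbon path, 0.99.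

At the other end of each path stand the two ring products, and their energies come next. For these, the reaction energy in electronic energy between the separate, relaxed molecules of the two sides at ωB97M-V/def2-TZVP//B3LYP-D3(BJ)/def2-SVP in the gas phase on the substituted carbon at carbon path, -52.1 kcal/mol, is lower than that on the substituted carbon at nitrogen path, -50.6 kcal/mol. One last pair of barriers remains, and the barrier in electronic energy above the separated molecules at B3LYP-D3(BJ)/def2-SVP in the gas phase on the substituted carbon at carbon path, 10.8 kcal/mol, and that on the substituted carbon at nitrogen path, 10.9 kcal/mol, are about the same.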